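`C=C/[CH:2]=[N+:9](/C)[O-:8].C[C:3](C)=[CH:5]OC(F)(F)F`

Start with what can be checked by eye: the groups on or beside the reacting atoms. One molecule is common to all four members, `C=C/[CH:2]=[N+:9](/C)[O-:8]`. Its carbon C2 carries a hydrogen and a vinyl group, its nitrogen N9 carries a methyl group and a formal positive charge, and its oxygen O8 carries a formal negative charge. The other molecule is an alkene with two unlike ends. C3 bears two methyl groups in every member. C5 bears one hydrogen and the group that varies, as drawn here in turn: `C[C:3](C)=[CH:5]OC(F)(F)F`, `C[C:3](C)=[CH:5][N+](=O)[O-]`, `C[C:3](C)=[CH:5]C(F)F`, `C[C:3](C)=[CH:5]CC#N`.

What has to change in these molecules? Drawn for the trifluoromethoxy member, the reaction is `C=C/[CH:2]=[N+:9](/C)[O-:8].C[C:3](C)=[CH:5]OC(F)(F)F>>C=C[C@H:2]1[N:9](C)[O:8][C:3](C)(C)[C@H:5]1OC(F)(F)F`. C2-C5 forms and O8-C3 forms, and the atoms C2, N9, O8, C3 and C5 end up in a ring of five atoms. C2-N9 drops to a single bond, and C5-C3 drops to a single bond. Every member makes the same two new bonds.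

What, then, differs? The group that varies sits on C5, and C5 is itself a reacting atom. The trifluoromethoxy group is attached through oxygen, and its three fluorines stand on the carbon beyond that oxygen. The nitro group is attached through nitrogen, and that nitrogen carries two oxygens. The difluoromethyl and cyanomethyl groups are both attached through carbon. In the difluoromethyl group that carbon holds two fluorines. In the cyanomethyl group it is a methylene carrying a cyano group. Sorted by the atom directly on C5, the members fall into three kinds: oxygen, nitrogen and carbon, with two members in the last kind.

What would a forecast from these drawings alone say? The forecaster reasoned that the two methyl groups on C3 would cost every member the same. It reasoned that the ranking would have to come from how the group on C5 tunes the alkene and handles the charge building at C5. The forecaster expected that the oxygen end of the dipole would begin bonding to C3 and leave partial negative character on C5. The forecaster expected that the nitro group would give the lowest barrier by a wide margin, because it would conjugate with the alkene and spread that charge. The difluoromethyl group should come next, because it should pull through its single bonds and should also ease negative character at C5. The trifluoromethoxy group was thought to activate less, because its oxygen lone pairs would push back against the pull of the fluorines. The barrier of the cyanomethyl member should be the highest, because a methylene would insulate its cyano group from the alkene.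

Numbers mean nothing to a sceptic until their convention is stated. The setting, unless another is named: electronic energy, ωB97M-V/def2-TZVP//B3LYP-D3(BJ)/def2-SVP, the gas phase, with a barrier measured from the separated molecules. Each member's transition state is the exo one; the endo paths are not compared here.

How high are the four barriers? The blind forecast that the barriers would rise in the order the nitro member, the difluoromethyl member, the trifluoromethoxy member and the cyanomethyl member does not hold: in rising order of the barrier in electronic energy above the separated molecules at ωB97M-V/def2-TZVP//B3LYP-D3(BJ)/def2-SVP in the gas phase: the nitro member, 9.6 kcal/mol; the difluoromethyl member, 13.5 kcal/mol, and the cyanomethyl member, 14.1 kcal/mol, about the same; the trifluoromethoxy member, 18.2 kcal/mol. The calculation lays these values over a range of 8.6 kcal/mol between the lowest and the highest value of the barrier in electronic energy above the separated molecules at ωB97M-V/def2-TZVP//B3LYP-D3(BJ)/def2-SVP in the gas phase in the series.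

A sceptic now wants a second quantity to set beside the barriers, and the plainest candidate is the energy of the whole reaction. The calculation gives a reaction energy of -32.5 kcal/mol in electronic energy between the separate, relaxed molecules of the two sides at ωB97M-V/def2-TZVP//B3LYP-D3(BJ)/def2-SVP in the gas phase for the trifluoromethoxy member. Beside it stands a reaction energy of -31.0 kcal/mol in electronic energy between the separate, relaxed molecules of the two sides at ωB97M-V/def2-TZVP//B3LYP-D3(BJ)/def2-SVP in the gas phase for the nitro member. The third value is a reaction energy of -31.9 kcal/mol in electronic energy between the separate, relaxed molecules of the two sides at ωB97M-V/def2-TZVP//B3LYP-D3(BJ)/def2-SVP in the gas phase for the difluoromethyl member. That leaves a reaction energy of -30.2 kcal/mol in electronic energy between the separate, relaxed molecules of the two sides at ωB97M-V/def2-TZVP//B3LYP-D3(BJ)/def2-SVP in the gas phase for the cyanomethyl member.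

How far have the new bonds come at the transition state? That question needs a yardstick. Bond orders are Wiberg bond orders in the IAO basis, at B3LYP-D3(BJ)/def2-SVP. Take O8-C3: in rising order of the share of its change in bond order that O8-C3 has made at the transition state: the difluoromethyl member, 41%, and the cyanomethyl member, 42%, and the trifluoromethoxy member, 42%, about the same; the nitro member, 56%. The other new bond has to be read member by member. C2-C5 stands at 40% of its change in bond order at the transition state of the trifluoromethoxy member, and C2-C5 stands at 36% of its change in bond order at the transition state of the nitro member. C2-C5 stands at 39% of its change in bond order at the transition state of the difluoromethyl member, and C2-C5 stands at 41% of its change in bond order at the transition state of the cyanomethyl member.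

What does the mean of the two bonds say? The two forming bonds have made 41% of their change in bond order on average at the transition state of the trifluoromethoxy member, and the two forming bonds have made 46% of their change in bond order on average at the transition state of the nitro member. The two forming bonds have made 40% of their change in bond order on average at the transition state of the difluoromethyl member, and the two forming bonds have made 41% of their change in bond order on average at the transition state of the cyanomethyl member.

A mean can hide an uneven pair, so the next thing to ask is how evenly the two bonds move. In rising order of the synchronicity at the transition state: the nitro member, 0.78; the difluoromethyl member, 0.97, and the trifluoromethoxy member, 0.98, and the cyanomethyl member, 0.99, about the same. Each member can be checked on its own. At the transition state of the trifluoromethoxy member, O8-C3 and C2-C5 are about equally far along, and at the transition state of the difluoromethyl member, O8-C3 and C2-C5 are about equally far along. At the transition state of the cyanomethyl member, O8-C3 and C2-C5 are about equally far along. At the transition state of the nitro member, C2-C5 is less advanced than O8-C3.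

One question remains: where on the path does each transition state stand? The transition state of the trifluoromethoxy member is central, and the transition state of the nitro member is central. The transition state of the cyanomethyl member is central, and the transition state of the difluoromethyl member is early.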